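`CC(=O)[N-:2][N+:3](C)=[CH2:7].N#CC[CH:6]=[CH2:1]`

An acetyl group sits on N2 and a methyl group on N3 in the left-hand molecule of this step, and a cyanomethyl group sits on C6 in the right-hand one: `CC(=O)[N-:2][N+:3](C)=[CH2:7].N#CC[CH:6]=[CH2:1]>>CC(=O)[N:2]1[N:3](C)[CH2:7][CH2:1][C@H:6]1CC#N`. The step drawn here, read from left to right, is a 1,3-dipolar cycloaddition of an azomethine imine to an alkene.

What is each molecule? In `CC(=O)[N-:2][N+:3](C)=[CH2:7]` the reacting chain runs N2, N3, C7: N2 carries the formal negative charge, N3 carries the formal positive charge, and C7 is a methylene end joined to N3 by a double bond. In `N#CC[CH:6]=[CH2:1]` a double bond joins C6 to the methylene end C1.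

Which bonds change? Two bonds form: C7-C1 joins the two methylene ends, and N2-C6 joins the acetylated nitrogen to the carbon that bears the cyanomethyl group. C7-N3 drops to a single bond, and C1-C6 drops to a single bond.

What does the product look like? `CC(=O)[N:2]1[C@H:6](CC#N)[CH2:1][CH2:7][N:3]1C` is a five-membered ring closed through N2, N3, C7, C1 and C6, with no formal charge on either nitrogen, and C6 is drawn as a stereocentre.

One level serves throughout, B3LYP-D3(BJ)/def2-SVP, and the energies are electronic; each barrier stands above the separated molecules; nothing was optimised in a solvent model: the gas-phase geometries are kept, and the energy in such a model is computed on them as they are. The transition state computed for this step is the endo one; the exo one lies lower in energy. For this step a barrier of 4.8 kcal/mol in the gas phase stands beside one of 7.6 kcal/mol in a conductor-like polarizable continuum model of acetonitrile: a change of +2.8 kcal/mol. With 221 steps of this class counted, this change of medium moves the barrier by +3.0 kcal/mol in the median; +1.4 kcal/mol to +5.1 kcal/mol covers eight of ten steps; this step, itself counted, lies within that span. Turning to a further step of this class, the barrier in the conductor-like model of acetonitrile is estimated as the one in the gas phase plus 3.0 kcal/mol, plus or minus 2.1 kcal/mol (so far does the span reach from its median); no error of a continuum model is in that margin, only the spread of the shift; with 2.1 kcal/mol of margin on 3.0 kcal/mol, eight cases of ten share the sign of the shift, while its size runs from +1.4 kcal/mol to +5.1 kcal/mol. On the present step 4.8 kcal/mol plus 3.0 kcal/mol comes out at 7.8 kcal/mol; the barrier computed in the conductor-like model of acetonitrile is 7.6 kcal/mol, a distance of 0.2 kcal/mol, inside the margin; had nothing been added, 2.8 kcal/mol would lie between the two.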